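I start with what the drawing gives me. The azide is `C[Si](C)(C)[N:8]=[N+:1]=[N-:7]`. N8 carries the trimethylsilyl group, N1 is the middle nitrogen with the formal positive charge, N7 is the terminal nitrogen with the formal negative charge. The alkene is `C/[CH:5]=[CH:4]/[N+](=O)[O-]`. C4 carries the nitro group, C5 carries a methyl group, and the two are joined by a double bond.

Now the product, `C[Si](C)(C)[N:8]1[N:1]=[N:7][C@H:5](C)[C@H:4]1[N+](=O)[O-]`. I trace the ring atom by atom: N8, N1, N7, C5, C4, back to N8. Two bonds form. N8-C4 is a new bond, joining the silylated nitrogen to the nitro-bearing carbon. N7-C5 is a new bond, joining the terminal nitrogen to the methyl-bearing carbon. C4-C5 drops to a single bond. N8-N1 drops to a single bond. At the saddle point the reacting atoms form a ring of five atoms. That is the step. I commit to it.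

The saddle point and the minima on both sides were optimised at B3LYP-D3(BJ)/def2-SVP. All other levels are single points on those structures. What do I want to know? How high is the barrier at the geometry's own level? What does each other level say for the same structures? And what comes out for the reaction energy?

I need a convention before any number: energies are given in electronic energy at B3LYP-D3(BJ)/def2-SVP in the gas phase, unless something else is named, and a barrier is counted from the separated molecules.

The climb at the geometry's own level comes out as a 12.4 kcal/mol barrier in electronic energy above the separated molecules at B3LYP-D3(BJ)/def2-SVP in the gas phase. Next I take the same name with its dispersion term left off, and I find a 21.8 kcal/mol barrier in electronic energy above the separated molecules at B3LYP/def2-SVP//B3LYP-D3(BJ)/def2-SVP in the gas phase. Then the triple-zeta levels, one by one. I get an 18.8 kcal/mol barrier in electronic energy above the separated molecules at B3LYP-D3(BJ)/def2-TZVP//B3LYP-D3(BJ)/def2-SVP in the gas phase. Then comes a 21.6 kcal/mol barrier in electronic energy above the separated molecules at M06-2X/def2-TZVP//B3LYP-D3(BJ)/def2-SVP in the gas phase. After that, a 17.3 kcal/mol barrier in electronic energy above the separated molecules at PBE0-D3(BJ)/def2-TZVP//B3LYP-D3(BJ)/def2-SVP in the gas phase. The list of barriers closes with a 22.7 kcal/mol barrier in electronic energy above the separated molecules at ωB97X-D/def2-TZVP//B3LYP-D3(BJ)/def2-SVP in the gas phase.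

Now the reaction energies, same order. The optimisation level yields a reaction energy of -25.4 kcal/mol in electronic energy between the separate, relaxed molecules of the two sides at B3LYP-D3(BJ)/def2-SVP in the gas phase. Beside it stands a reaction energy of -16.4 kcal/mol in electronic energy between the separate, relaxed molecules of the two sides at B3LYP/def2-SVP//B3LYP-D3(BJ)/def2-SVP in the gas phase. Then a reaction energy of -17.2 kcal/mol in electronic energy between the separate, relaxed molecules of the two sides at B3LYP-D3(BJ)/def2-TZVP//B3LYP-D3(BJ)/def2-SVP in the gas phase. Then a reaction energy of -24.4 kcal/mol in electronic energy between the separate, relaxed molecules of the two sides at M06-2X/def2-TZVP//B3LYP-D3(BJ)/def2-SVP in the gas phase. Then a reaction energy of -25.8 kcal/mol in electronic energy between the separate, relaxed molecules of the two sides at PBE0-D3(BJ)/def2-TZVP//B3LYP-D3(BJ)/def2-SVP in the gas phase. Then a reaction energy of -24.0 kcal/mol in electronic energy between the separate, relaxed molecules of the two sides at ωB97X-D/def2-TZVP//B3LYP-D3(BJ)/def2-SVP in the gas phase.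

Only now the shifts of the barrier, same order again. Set against B3LYP-D3(BJ)/def2-SVP, B3LYP/def2-SVP//B3LYP-D3(BJ)/def2-SVP raises the barrier, counted from the separated molecules, by 9.3 kcal/mol, both in electronic energy in the gas phase. Set against B3LYP-D3(BJ)/def2-SVP, B3LYP-D3(BJ)/def2-TZVP//B3LYP-D3(BJ)/def2-SVP raises the barrier, counted from the separated molecules, by 6.4 kcal/mol, both in electronic energy in the gas phase. Set against B3LYP-D3(BJ)/def2-SVP, M06-2X/def2-TZVP//B3LYP-D3(BJ)/def2-SVP raises the barrier, counted from the separated molecules, by 9.2 kcal/mol, both in electronic energy in the gas phase. Set against B3LYP-D3(BJ)/def2-SVP, PBE0-D3(BJ)/def2-TZVP//B3LYP-D3(BJ)/def2-SVP raises the barrier, counted from the separated molecules, by 4.8 kcal/mol, both in electronic energy in the gas phase. Set against B3LYP-D3(BJ)/def2-SVP, ωB97X-D/def2-TZVP//B3LYP-D3(BJ)/def2-SVP raises the barrier, counted from the separated molecules, by 10.3 kcal/mol, both in electronic energy in the gas phase.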